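Bonds to settle in `C[CH:6]=[CH2:3].CN1N[C:8](=O)[C:1]1=O>>CN1N[C:8](=O)[CH:6](C)[CH2:3][C:1]1=O`: C6-C8 and C3-C1 form, C8-C1 breaks. A class here gathers steps in which the same bonds change; in this step two carbon-carbon bonds form, a carbon-carbon bond breaks and a carbon-carbon double bond becomes a single bond; its fellow members are steps that start from two molecules, from a public data set, recomputed here. The class takes in which changing bonds share an atom and leaves out all else in a structure; in size the members go up to 10 non-hydrogen atoms.

Now the molecules, for my own later use. One partner is propene, with no formal charge on any atom. C6 is its internal alkene carbon, carrying the methyl group and one hydrogen; C3 is the methylene end, carrying two hydrogens. C6-C3 drops to a single bond in the step.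

The other partner is also uncharged, a four-membered ring made of two nitrogens and two carbons. Going round: a nitrogen bearing a methyl group, a nitrogen bearing a hydrogen, C8, C1, and back to the methylated nitrogen. C8 and C1 are neighbours in this ring, and each is a carbonyl carbon. Easy to mix up later, so noted plainly: C8 is the carbonyl carbon on the nitrogen with the hydrogen, and C1 is the one on the nitrogen with the methyl group.

At the saddle point, C6, C3, C1 and C8 are the reacting atoms, and they form a ring of four atoms.

The product has a new six-membered ring, with the two alkene carbons inserted between the two carbonyl carbons. C6 now bears the methyl group, one hydrogen and the new bond to C8; C3 bears two hydrogens and the new bond to C1.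

In this class two molecules meet at the saddle point; level, geometries and harmonic frequencies: B3LYP-D3(BJ)/def2-SVP, gas phase; both barriers count from the separated molecules. A barrier with zero-point energy is the electronic barrier plus the change in the energy that vibrations retain at absolute zero. This step has an electronic barrier of 52.9 kcal/mol; with zero-point energy it stands at 53.0 kcal/mol: a correction of +0.1 kcal/mol. Over 186 counted steps of the class: a median correction of +0.9 kcal/mol, +0.1 kcal/mol to +1.5 kcal/mol for four in five; this step's correction lies at the lower end of that range. To estimate a further step of this class, add 0.9 kcal/mol to its electronic barrier and expect to be within 0.8 kcal/mol, as for at least four in five counted steps. Here: 52.9 kcal/mol plus 0.9 kcal/mol makes 53.8 kcal/mol, against 53.0 kcal/mol computed: 0.8 kcal/mol apart, inside the margin.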